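`Br/[CH:4]=[CH:6]/[CH2:3][N:7]=[N+:9]=[N-:8]>>Br[C@@H:4]([N:8]=[N+:9]=[N-:7])[CH:6]=[CH2:3]`

`O=[N+]([O-])c1cccc(/[CH:4]=[CH:6]/[CH2:3][N:7]=[N+:9]=[N-:8])c1>>O=[N+]([O-])c1cccc([C@H:4]([N:8]=[N+:9]=[N-:7])[CH:6]=[CH2:3])c1`

Each of the two reactions drawn here, read from left to right, is a [3,3]-sigmatropic shift of an allylic azide (Winstein rearrangement).

Same in both: a three-carbon allyl frame, C3, C6, C4, with the azide on C3. C3 is a methylene carbon, C6 and C4 each carry one hydrogen, and the C6-C4 double bond is drawn trans. The azide runs N7, N9, N8: N7 is bonded to C3, N9 is the central nitrogen, and N8 is the free end.

Bond changes, the same for both members: N8-C4 forms and N7-C3 breaks. In the same step C3-C6 rises to a double bond and C6-C4 drops to a single bond. The two ends of the azide swap roles: N8 ends up bonded to carbon, N7 becomes the free end, and N9 stays central.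

The changed group stands on C4, the atom that takes the new bond to N8. The bromo member has a bromine atom there, directly on C4. The 3-nitrophenyl member has a benzene ring there, joined to C4 through one ring carbon, with the nitro group at the meta position of that ring, outside the reacting atoms. Neither group takes part in a bond that forms or breaks.

Each product is again an allylic azide. C4 now carries its hydrogen, the group and the azide through N8, and is drawn as a stereocentre, while C6 and C3 make up a vinyl group with C3 as its methylene end. In the bromo member's product, bromine and azide share one carbon.

The zero of both barriers is the reactant at its lowest located minimum; both levels are asked on one set of geometries, optimised at B3LYP-D3(BJ)/def2-SVP; two barriers that lie 1.0 kcal/mol or less apart count as too close to call; all barriers here are electronic energies in the gas phase.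

The bromo member's barrier stands at 30.6 kcal/mol and the 3-nitrophenyl member's at 29.2 kcal/mol at M06-2X/def2-TZVP: the 3-nitrophenyl member has the lower one, by 1.4 kcal/mol.

At ωB97M-V/def2-TZVP the calculation gives 29.9 kcal/mol for the bromo member and 28.0 kcal/mol for the 3-nitrophenyl member; the gap is 1.9 kcal/mol, and the lower barrier is the 3-nitrophenyl member's.

With the change of level the bromo member's barrier moves by -0.7 kcal/mol and the 3-nitrophenyl member's by -1.2 kcal/mol; the gap between the two, counted as the 3-nitrophenyl member's barrier less the bromo member's, changes from -1.4 kcal/mol to -1.9 kcal/mol, by 0.5 kcal/mol.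

Among 106 counted pairs that 82 reactions of the class form, 0.9 kcal/mol is the median size of a barrier's move and 0.3 kcal/mol that of a gap's; eight of ten gaps move by 0.4 kcal/mol or less; of the 88 pairs whose gap is called at M06-2X/def2-TZVP, the order is kept at ωB97M-V/def2-TZVP by 88, turned round by none and too close to call for none; this pair is among those counted.

With a further pair of the class in view, the gap at ωB97M-V/def2-TZVP is usually found within 0.4 kcal/mol of the gap at M06-2X/def2-TZVP; a barrier by itself moves by 0.9 kcal/mol in the median, at least twice as far as a gap (0.3 kcal/mol); how true either level is lies outside these numbers.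

Worked on this pair: a move of 0.5 kcal/mol, beyond the 0.4 kcal/mol that eight of ten keep; and the order stands: the lower barrier is the 3-nitrophenyl member's at M06-2X/def2-TZVP and at ωB97M-V/def2-TZVP.

How often such an estimate holds was counted on some computed cases of the class; for further cases it may hold less often.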